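What can be said about this barrier before anything is computed for this molecule? Start with the drawings and work forward.

The reactant is `N[C:4](=N/[C:2](O)=[CH:8]/O)[NH2:6]`, an open chain. C4 is the guanidine-type carbon: it carries two amino groups, one of them N6, and is double-bonded to the nitrogen that links it to C2. C2 bears a hydroxyl group and is double-bonded to C8, which bears a hydroxyl group and one hydrogen. The product is `N[C:4]1=N[C:2]1(O)[CH:8](O)[NH2:6]`. In it C4, the linking nitrogen and C2 make a ring of three atoms, and N6 now sits on C8.

Reading the change off the two drawings: C2-C4 forms, and that closes the small ring. N6-C8 forms. C4-N6 breaks. C2-C8 drops to a single bond. The amino group moves from C4 to C8 while C4 attaches itself to C2. The reacting atoms C2, C4, N6 and C8 form a ring of four atoms at the transition state.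

Which other reactions make the same bond changes, and what do they tell? What makes these reactions one class: C2-C4 and N6-C8 form, C4-N6 breaks, and C2-C8 changes its bond order; one reactant molecule; the RGD1 data set, computed anew at B3LYP-D3(BJ)/def2-SVP. Nothing else is shared by rule. The numbers of the class are counted over the 32 reactions of this class from the RGD1 data set that we have computed anew, each with a path of our own that joins its two ends.

Note to self on conventions, needed from here on: barriers are counted from the minimum at the reactant end of the path; unless something else is named they are given in electronic energy, in the gas phase, at ωB97M-V/def2-TZVP//B3LYP-D3(BJ)/def2-SVP.

How close does such a card come over its own set? Tested on itself, it shows a mean absolute error of 11.9 kcal/mol for the card's own estimate of the barrier in electronic energy (the median of the other members), each member left out in turn. Keep that number next to whatever the card says below.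

Where does the class sit? The anchor is a median barrier of the class of 79.4 kcal/mol in electronic energy above the minimum at the reactant end of the path. That is a median, and it is not this reaction's barrier.

Now the card turned on this molecule: the class card's estimate of 79.3 kcal/mol for the barrier in electronic energy above the minimum at the reactant end of the path at ωB97M-V/def2-TZVP//B3LYP-D3(BJ)/def2-SVP in the gas phase, made without this reaction, came out 6.8 kcal/mol too low.

The saddle point of this molecule itself yields an 86.1 kcal/mol barrier in electronic energy above the minimum at the reactant end of the path at ωB97M-V/def2-TZVP//B3LYP-D3(BJ)/def2-SVP in the gas phase. Between the ends of the path there is a reaction energy of 25.9 kcal/mol in electronic energy between the minima at the two ends of the path at ωB97M-V/def2-TZVP//B3LYP-D3(BJ)/def2-SVP in the gas phase.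

Lengths next. What spread does the class have at its saddle points? For the ring-closing bond the range runs from a 10th-percentile C2-C4 length of 1.51 Å at the transition states of the class to a 90th-percentile C2-C4 length of 2.05 Å. For the new bond to nitrogen there is a 90th-percentile N6-C8 length of 2.05 Å. For the breaking bond the card has a median C4-N6 length of 1.64 Å and a 90th-percentile C4-N6 length of 2.14 Å.

And for this reaction? The optimised saddle point has C2-C4 at 1.48 Å and N6-C8 at 2.05 Å and C4-N6 at 1.55 Å at the transition state. Bond by bond against the card: the class card's estimate of 1.62 Å for C2-C4 at the transition state, made without this reaction, came out 0.14 Å too long. Next bond: the class card's estimate of 1.89 Å for N6-C8 at the transition state, made without this reaction, came out 0.16 Å too short. Third bond: the class card's estimate of 1.66 Å for C4-N6 at the transition state, made without this reaction, came out 0.11 Å too long.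

How far has each bond come at that point? For the words on progress, bond orders are Wiberg bond orders in the IAO basis, at B3LYP-D3(BJ)/def2-SVP. On the two forming bonds, at the transition state, N6-C8 is less advanced than C2-C4. On ring closure against the breaking bond, at the transition state, C4-N6 is less advanced than C2-C4. As for where the saddle point lies along the path, this is a central transition state.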